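`COC(=O)O[C:7]1=[CH:3][CH:1]=[C:4](C)[CH2:9][S:2](=O)(=O)[CH2:6]1`

What barrier does the step below have in two kinds of calculation, and what does its place among steps of its class offer for a next step of that class?

S2 is a sulfonyl sulfur carrying two oxygens, and its two ring neighbours are the methylene carbons C9 and C6. Next along the ring from C9 stands C4, which bears a methyl group; next from C6 stands C7, which bears a methyl carbonate group through an oxygen. C3 and C1, each with one hydrogen, complete the seven-membered ring, in which C3-C7 and C4-C1 are drawn as double bonds, with C1-C3 as the single bond between them. The reaction as drawn is `COC(=O)O[C:7]1=[CH:3][CH:1]=[C:4](C)[CH2:9][S:2](=O)(=O)[CH2:6]1>>COC(=O)O[C:7](/[CH:3]=[CH:1]\[C:4](C)=[CH2:9])=[CH2:6].O=[S:2]=O`. As drawn, from left to right, this step is a cheletropic loss of sulfur dioxide from a 2,7-dihydrothiepine 1,1-dioxide to a hexa-1,3,5-triene whose middle double bond is cis along the chain.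

The two bonds that break are C9-S2 and C6-S2, and S2 leaves with its two oxygens as `O=S=O`. The seven-membered ring opens to the chain `[CH2:9]=[C:4](C)/[CH:1]=[CH:3]\[C:7](=[CH2:6])OC(=O)OC`. C9-C4, C1-C3 and C7-C6 each rise to a double bond. C4-C1 and C3-C7 each drop to a single bond. C9 and C6 are the two methylene ends of the chain, each bearing two hydrogens.

Counted from the reactant at its lowest located minimum: electronic energies, gas phase, geometries from B3LYP-D3(BJ)/def2-SVP throughout. This step's barrier reads 22.5 kcal/mol at B3LYP-D3(BJ)/def2-SVP and 39.0 kcal/mol at ωB97M-V/def2-TZVP, a move by +16.5 kcal/mol. For that change the class's median is +16.9 kcal/mol over 137 steps computed alike; eight of ten lie between +16.2 kcal/mol and +17.3 kcal/mol; this step lies inside that span. Take what B3LYP-D3(BJ)/def2-SVP gives for the barrier of a next step computed alike, add the class's median, and the result estimates the ωB97M-V/def2-TZVP barrier within an allowance of 0.7 kcal/mol: the sum lay that near in eight of ten or more of the steps counted. If nothing is added, this step's barrier at B3LYP-D3(BJ)/def2-SVP is 16.5 kcal/mol off the one at ωB97M-V/def2-TZVP; the sum with the median, 39.4 kcal/mol, is 0.4 kcal/mol off, within the allowance. This step belongs to the 137 steps counted.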